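The ethyl member: `N#CC[C:6]#[N+:2][S-:9].CC/[CH:8]=[CH:5]/C=O>>CC[C@@H:8]1[S:9][N:2]=[C:6](CC#N)[C@H:5]1C=O`. The 2-furyl member: `N#CC[C:6]#[N+:2][S-:9].O=C/[CH:5]=[CH:8]/c1ccco1>>N#CC[C:6]1=[N:2][S:9][C@@H:8](c2ccco2)[C@@H:5]1C=O`. Taken from left to right as drawn, the one reaction is a 1,3-dipolar cycloaddition of a nitrile sulfide to an alkene and so is the other.

A single group separates the two reactions: C8 carries an ethyl group in the ethyl member and a 2-furyl group in the 2-furyl member. The left-hand side of each reaction holds two molecules. One is the same nitrile sulfide in both: a cyanomethyl group on C6, a triple bond C6-N2, and S9 on N2, with a formal positive charge on N2 and a formal negative charge on S9. The other is an alkene with the double bond C5-C8 and a formyl group on C5. The right-hand side of each reaction holds one molecule, a five-membered ring of C5, C6, N2, S9 and C8, and the formal charges are gone. Two bonds form, C6-C5 and S9-C8, and they close this ring. C5-C8 drops to a single bond. C6-N2 is a double bond on the right-hand side. No pair of atoms bonded on the left-hand side stands unbonded on the right-hand side. The changed group sits directly on C8, an atom whose bonds change, on both sides: on the left-hand side C8 is an alkene carbon bonded to C5, on the right-hand side a ring carbon bonded to C5 and S9. The ethyl group is joined to C8 through its methylene carbon, the 2-furyl group through the ring carbon next to the furan oxygen.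

Which member has the lower, that is the more negative, reaction energy is said only for differences above 1.0 kcal/mol; for both members the reaction energy is taken between the separate, relaxed molecules of the two sides, right-hand side less left-hand side; reactants and products keep the structures optimised at B3LYP-D3(BJ)/def2-SVP, at whichever level their energy is computed; neither the kind of energy nor the medium changes: each number is an electronic reaction energy in the gas phase. Taken at M06-2X/def2-TZVP, the reaction energy is -49.0 kcal/mol in the ethyl member's case and -43.6 kcal/mol in the 2-furyl member's; the ethyl member's reaction energy is the lower of the two, by 5.4 kcal/mol. The reaction energies at ωB97M-V/def2-TZVP are -55.2 kcal/mol (the ethyl member) and -50.8 kcal/mol (the 2-furyl member); the two differ by 4.4 kcal/mol, with the ethyl member the lower. Run the 2-furyl member's reaction forwards and the ethyl member's backwards, on paper: the energy of that exchange is the 2-furyl member's reaction energy less the ethyl member's. The step from M06-2X/def2-TZVP to ωB97M-V/def2-TZVP changes the reaction energy of the ethyl member by -6.2 kcal/mol and that of the 2-furyl member by -7.2 kcal/mol; the difference was +5.4 kcal/mol and becomes +4.4 kcal/mol: a change of 1.0 kcal/mol. From 621 reactions of this class 1,131 pairs were formed and counted: the median shift of a reaction energy is 6.0 kcal/mol in size, the median change of a difference 0.4 kcal/mol; eight in ten differences change by 0.8 kcal/mol or less; of 890 pairs with a lower member at M06-2X/def2-TZVP, that member is still the lower at ωB97M-V/def2-TZVP in 823, the other one in none, and the call is too close in 67; this pair was itself counted. If a further pair from the class is to be judged, estimate the difference at ωB97M-V/def2-TZVP by the one at M06-2X/def2-TZVP; eight times out of ten the two lie within 0.8 kcal/mol; the ranking is kept in 823 of 890 ranked pairs; for a single reaction energy the median shift is 6.0 kcal/mol, two times the difference's 0.4 kcal/mol or more; whether either level is right in itself, these counts do not say. Held against that rule, this pair's difference changes by 1.0 kcal/mol, outside the rule's 0.8 kcal/mol; the ranking is the same both times: the ethyl member lies lower at M06-2X/def2-TZVP and at ωB97M-V/def2-TZVP.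

How often such an estimate holds was counted on some computed cases of the class; for further cases it may hold less often.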